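The reaction as drawn is `c1coc(/[CH:5]=[CH:3]/[CH:7]=[CH2:1])c1.COC(=O)[CH:6]=[CH2:4]>>COC(=O)[C@@H:6]1[C@@H:5](c2ccco2)[CH:3]=[CH:7][CH2:1][CH2:4]1`.

In `[CH2:1]=[CH:7]/[CH:3]=[CH:5]/c1ccco1` the furan ring is attached at C5. C5 is doubly bonded to C3, C3 is joined to C7, and C7 is doubly bonded to C1, a methylene end that carries no group. In `[CH2:4]=[CH:6]C(=O)OC` the double bond runs between C6, which bears the ester group, and C4, the second methylene end. The two carbons that bear a group, C5 and C6, become neighbours in the product, and so do the two methylene ends, C1 and C4. Two bonds form, C1-C4 and C5-C6. In the drawing, C7-C3 rises to a double bond, and C1-C7, C3-C5 and C4-C6 each drop to a single bond. The product, `COC(=O)[C@H]1CCC=C[C@@H]1c1ccco1`, has the furan ring and the ester group on adjacent ring carbons.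

The step drawn here, read from left to right, is a Diels-Alder reaction.

At the saddle point of this step the reacting atoms form a ring of six atoms, and the transition state is exo. The saddle point and the minima on both sides were optimised at B3LYP-D3(BJ)/def2-SVP, and every other level named below is a single point on those geometries. How high is the barrier at the geometry's own level, and what is the reaction energy there?

The level is B3LYP-D3(BJ)/def2-SVP in the gas phase, the energies are given in electronic energy and a barrier is counted from the separated molecules, unless something else is named. The step has an 8.2 kcal/mol barrier above the separated molecules, in electronic energy at B3LYP-D3(BJ)/def2-SVP in the gas phase. For the whole step the calculation finds a -38.6 kcal/mol reaction energy between the separate, relaxed molecules of the two sides, in electronic energy at B3LYP-D3(BJ)/def2-SVP in the gas phase.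

What happens to these two numbers when the basis set stays and the functional changes? The single point at PBE0-D3(BJ)/def2-SVP yields a 6.6 kcal/mol barrier above the separated molecules, in electronic energy at PBE0-D3(BJ)/def2-SVP//B3LYP-D3(BJ)/def2-SVP in the gas phase. Going from B3LYP-D3(BJ)/def2-SVP to PBE0-D3(BJ)/def2-SVP//B3LYP-D3(BJ)/def2-SVP, in electronic energy in the gas phase, lowers the barrier, counted from the separated molecules, by 1.6 kcal/mol. Across the whole step stands a -49.0 kcal/mol reaction energy between the separate, relaxed molecules of the two sides, in electronic energy at PBE0-D3(BJ)/def2-SVP//B3LYP-D3(BJ)/def2-SVP in the gas phase.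

Two levels remain. They share a functional and differ in basis set. What does the one with the Pople-style name, M06-2X/6-311+G(d,p), give? Its single point comes to a 13.5 kcal/mol barrier above the separated molecules, in electronic energy at M06-2X/6-311+G(d,p)//B3LYP-D3(BJ)/def2-SVP in the gas phase. Going from B3LYP-D3(BJ)/def2-SVP to M06-2X/6-311+G(d,p)//B3LYP-D3(BJ)/def2-SVP, in electronic energy in the gas phase, raises the barrier, counted from the separated molecules, by 5.3 kcal/mol. The whole step stands at a -41.6 kcal/mol reaction energy between the separate, relaxed molecules of the two sides, in electronic energy at M06-2X/6-311+G(d,p)//B3LYP-D3(BJ)/def2-SVP in the gas phase.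

And the last one, M06-2X/def2-TZVP? Here the saddle point lies at a 15.2 kcal/mol barrier above the separated molecules, in electronic energy at M06-2X/def2-TZVP//B3LYP-D3(BJ)/def2-SVP in the gas phase. Going from B3LYP-D3(BJ)/def2-SVP to M06-2X/def2-TZVP//B3LYP-D3(BJ)/def2-SVP, in electronic energy in the gas phase, raises the barrier, counted from the separated molecules, by 7.0 kcal/mol. The whole step ends at a -39.1 kcal/mol reaction energy between the separate, relaxed molecules of the two sides, in electronic energy at M06-2X/def2-TZVP//B3LYP-D3(BJ)/def2-SVP in the gas phase.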